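`COc1ccccc1C[S:6]C.N#C[CH2:5][Br:8]`

S6 in `COc1ccccc1C[S:6]C` carries a methyl group and a benzyl group, and the ring of that benzyl group has a methoxy group on the carbon next to the one bearing the benzylic carbon. C5 in `N#C[CH2:5][Br:8]` carries a cyano group, two hydrogens and Br8. The reaction as drawn is `COc1ccccc1C[S:6]C.N#C[CH2:5][Br:8]>>COc1ccccc1C[S@@+:6](C)[CH2:5]C#N.[Br-:8]`. S6-C5 forms and C5-Br8 breaks. On the right side S6 bears three carbon groups and a positive charge, and Br8 stands alone as bromide. The step drawn here, read from left to right, is a bimolecular alkylation of a sulfide by an alkyl halide to a sulfonium salt.

The forecaster pictured the lone pair on S6 attacking C5 from the back side, and it reasoned that bond making and bond breaking would be coupled in a single transition state. The forecaster expected no intermediate, so the path should run in one stage. The forecaster reasoned that the cyano group on C5 would make that carbon electrophilic and would help the barrier. The forecaster judged that a thioether sulfur should be a soft nucleophile of no exceptional speed, and that the arene, out of conjugation with S6, would add nothing to its nucleophilicity. It expected a barrier typical of substitutions that turn neutral partners into charged products. The forecaster argued that the leaving-group bond should be the more advanced one when neutral partners make charge, so C5-Br8 would change before S6-C5. The forecaster reasoned that solvation would compensate for the cost of separating charge, and it expected a central transition state.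

Unless something else is named, an energy here is an electronic energy at B3LYP-D3(BJ)/ma-def2-SVP (with p functions on hydrogen) in a conductor-like polarizable continuum model of acetonitrile, and a barrier is counted from the complex of the two partners; the geometries were optimised in that medium too. The bond orders are of Wiberg's kind, in the IAO basis.

In how many stages do the bonds change? The blind forecast that the path would run in one stage holds: along the path the bonds change in one stage.

The atoms to watch on the climb are S6, C5 and Br8. 25% into the stretch of the path in which the bonds change, the electronic energy at B3LYP-D3(BJ)/ma-def2-SVP (with p functions on hydrogen) in a conductor-like polarizable continuum model of acetonitrile stands at 9.8 kcal/mol above the complex of the two partners; S6-C5 is 2.72 Å long (bond order 0.16), C5-Br8 is 2.28 Å long (0.71).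

Where does the transition state lie? The transition state comes at 49% of the stretch of the path in which the bonds change. The blind forecast that the transition state would be central holds: judged by how far the bond changes have come at the transition state, 49% on average (under 40% early, over 60% late), the transition state is central; the per cent of the stretch says where it lies on the way, which is another measure.

How high is the barrier? The calculation gives a barrier of 22.4 kcal/mol in electronic energy above the complex of the two partners at ωB97M-V/def2-TZVP//B3LYP-D3(BJ)/ma-def2-SVP (with p functions on hydrogen) in a conductor-like polarizable continuum model of acetonitrile. Beside it stands a barrier of 13.9 kcal/mol in electronic energy above the complex of the two partners at B3LYP-D3(BJ)/ma-def2-SVP (with p functions on hydrogen) in a conductor-like polarizable continuum model of acetonitrile. The blind forecast of 19.0 kcal/mol for the barrier in electronic energy above the complex of the two partners at B3LYP-D3(BJ)/ma-def2-SVP (with p functions on hydrogen) in a conductor-like polarizable continuum model of acetonitrile lies 5.1 kcal/mol over the calculated value.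

Now the sequence of the two bonds: the blind forecast that C5-Br8 would change before S6-C5 along the path has the numbers leaning for it: they put C5-Br8 ahead, though not by enough on every measure for a firm call.

On the descent, S6-C5 and C5-Br8 are again the bonds to look at. 96% into the stretch of the path in which the bonds change, the electronic energy at B3LYP-D3(BJ)/ma-def2-SVP (with p functions on hydrogen) in a conductor-like polarizable continuum model of acetonitrile stands at 1.1 kcal/mol above the complex of the two partners; S6-C5 is 1.97 Å long (bond order 0.86), C5-Br8 is 2.97 Å long (0.06). The point at 96% of that stretch is not the path's end: its energy stands 5.5 kcal/mol above the minimum at the product end of the path. The whole step has a -4.4 kcal/mol reaction energy in electronic energy between the minima at the two ends of the path at B3LYP-D3(BJ)/ma-def2-SVP (with p functions on hydrogen) in a conductor-like polarizable continuum model of acetonitrile.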